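Student: In `Cl[C:8]([CH+][C:1](Cl)=[CH2:9])=[CH2:3]>>Cl[C+:8]1C=[C:1](Cl)[CH2:9][CH2:3]1`, which bonds change, and how hard is this step?

Tutor: Start with the bonds. C3-C9 forms, and it is the one new bond that has to be made. Between the two drawn structures, C3-C8 drops to a single bond, and C1-C9 drops to a single bond. Read the left side with care. The positive charge is drawn on the central carbon, which carries one hydrogen and links C1 and C8. Each of those two carbons carries a chlorine and a double bond to a methylene end, C9 on C1 and C3 on C8. On the right side, the two methylene ends are joined, so a five-membered ring has closed. That ring holds a double bond between C1 and the central carbon, and the positive charge is now drawn on C8, beside its chlorine.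

The step drawn here, read from left to right, is a 4 pi electrocyclic ring closure of a pentadienyl cation.

Now we have some questions to work through. How close are the two methylene ends at the top of the path? How much of the new bond exists there, and what has become of the two drawn double bonds? Where does that point lie between the two ends of the reaction?

For the distance, the calculation finds a C3-C9 distance of 2.62 Å at the transition state, against a C3-C9 distance of 1.54 Å at the product end of the path.

To follow the bonds themselves, we need a definition: by bond order is meant the Wiberg bond order in the IAO basis, by charge the IAO charge, at B3LYP-D3(BJ)/def2-SVP. The new link appears as C3-C9 with a bond order of 0.26 at the transition state. The two drawn double bonds appear as C3-C8 with a bond order of 1.47, alongside C1-C9 with a bond order of 1.47. C3-C9 stands at 15% of its change in bond order.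

Does charge gather on the two joining carbons as they approach? The reactant has a charge of -0.13 e on C3 at the reactant end of the path, beside a charge of -0.13 e on C9. Next to these stand a charge of -0.14 e on C3 at the transition state and a charge of -0.14 e on C9.

So where on the path are we? This is an early transition state. How many stages does the path pass through? The path has a single stage.

That leaves your second question, which needs energies. Energies are given in electronic energy at ωB97M-V/def2-TZVP//B3LYP-D3(BJ)/def2-SVP in the gas phase, unless something else is named, and a barrier is counted from the reactant at its lowest located minimum. How high is the climb to the top? The calculation gives a barrier in electronic energy above the reactant at its lowest located minimum at ωB97M-V/def2-TZVP//B3LYP-D3(BJ)/def2-SVP in the gas phase that comes to 4.9 kcal/mol. And where does the step end? It ends with a reaction energy in electronic energy between the separate, relaxed molecules of the two sides at ωB97M-V/def2-TZVP//B3LYP-D3(BJ)/def2-SVP in the gas phase that comes to -45.5 kcal/mol.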